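What sits at the reacting atoms? In the alkyne `N#C[C:4]#[C:7]C#N`, C4 and C7 are joined by a triple bond and each carries one cyano group. In the borane `C[BH:9]C`, B9 carries two methyl groups and the hydrogen H9.

How do the two molecules connect? The reaction as drawn is `N#C[C:4]#[C:7]C#N.C[BH:9]C>>C[B:9](C)/[C:4](C#N)=[CH:7]/C#N`. As drawn, from left to right, this step is a hydroboration of an alkyne by a free monomeric borane, boron and hydrogen adding to one side over four centres.

Which bonds change between the named atoms? B9-H9 breaks, C4-B9 forms at one alkyne carbon, and C7-H9 forms at the other.

What does the product `C[B:9](C)/[C:4](C#N)=[CH:7]/C#N` hold that the reactants lack? It holds an alkene: C4-C7 is drawn double, with boron and one cyano group on C4, and H9 and the other cyano group on C7. Boron now has three carbon neighbours: two methyl groups and C4.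

Barriers from the separated molecules, in electronic energy, in the gas phase, on geometries optimised at B3LYP-D3(BJ)/def2-SVP. +0.3 kcal/mol: by so much this step's barrier moves from B3LYP-D3(BJ)/def2-SVP, 9.0 kcal/mol, to ωB97M-V/def2-TZVP, 9.3 kcal/mol. Eight of ten of the 67 steps of its class computed alike show a move between +1.0 kcal/mol and +2.9 kcal/mol, with a median of +1.5 kcal/mol: this step lies under the lower end of that span. Take the barrier at B3LYP-D3(BJ)/def2-SVP of a next step computed alike and add the median of its class; the barrier at ωB97M-V/def2-TZVP should lie within 1.4 kcal/mol of that: of the steps counted, eight of ten or more bear that out. With nothing added this step's barriers at B3LYP-D3(BJ)/def2-SVP and at ωB97M-V/def2-TZVP lie 0.3 kcal/mol apart; with the median added the sum reads 10.5 kcal/mol and misses by 1.2 kcal/mol: within the allowance; for this one step adding the median widens the miss; the allowance is the longer of the span's two sides from the median, so a step beyond the end nearer the median can still lie within the allowance. This step is one of the 67 steps counted.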